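At one end of the chain in `O=[C:3]=[CH:2]/[CH:7]=[CH:6]\[CH:4]=[CH:8]/Cl>>O=[C:3]1[CH:2]=[CH:7][CH:6]=[CH:4][C@H:8]1Cl` sits the ketene carbon C3, double-bonded to oxygen and to C2; at the other end sits C8, which carries one chlorine and one hydrogen and is double-bonded to C4. The step drawn here, read from left to right, is a six-electron ring closure of a dienylketene to a cyclohexa-2,4-dienone. The reactant is an open chain of six carbons, a ketene joined to a diene with chlorine at its far end, and C2, C7, C6 and C4 each carry one hydrogen. One bond forms: C3-C8, between the ketene carbon and the chlorine-bearing carbon. C3-C2 drops to a single bond, C2-C7 rises to a double bond, C7-C6 drops to a single bond, C6-C4 rises to a double bond, and C4-C8 drops to a single bond. The product is a six-membered ring ketone in which C3 is the carbonyl carbon and C8, now its neighbour, is a stereocentre bearing hydrogen and chlorine. The geometries come from B3LYP-D3(BJ)/def2-SVP; the barriers, electronic energies in the gas phase, count from the minimum at the reactant end of the path. This step's barrier reads 15.6 kcal/mol at B3LYP-D3(BJ)/def2-SVP and 16.7 kcal/mol at B3LYP-D3(BJ)/def2-TZVP, a move by +1.1 kcal/mol. Its class, 62 steps computed alike, has a median of +1.0 kcal/mol for that change, with eight of ten from +0.8 kcal/mol to +1.2 kcal/mol: this step lies inside that span. A next step of this class computed alike: its barrier at B3LYP-D3(BJ)/def2-SVP plus the class's median, give or take 0.2 kcal/mol, is what to expect at B3LYP-D3(BJ)/def2-TZVP: it held in eight of ten or more of these steps. Left as it stands, this step's 15.6 kcal/mol at B3LYP-D3(BJ)/def2-SVP lies 1.1 kcal/mol from its barrier at B3LYP-D3(BJ)/def2-TZVP; adding the median gives 16.6 kcal/mol and leaves 0.1 kcal/mol: within the allowance. This step is one of the 62 steps counted.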